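Start with the drawing, and look at what sits on the reacting atoms: `F[C:5]([CH:6]=[CH2:8])=[CH2:2].CS[C:1]1=[CH:4]C(=O)C=CC1=O>>CS[C@@:1]12C(=O)C=CC(=O)[C@@H:4]1[CH2:8][CH:6]=[C:5](F)[CH2:2]2`. In the ring molecule, C1 carries a methylthio group and C4 carries one hydrogen, and each of these two carbons has a carbonyl carbon as its ring neighbour. In the other molecule, a chain of four carbons runs C2, C5, C6, C8. Fluorine sits on the inner carbon C5, and C2 and C8 are methylene ends.

What has to happen? C8-C4 forms and C2-C1 forms. C4-C1, C5-C2 and C8-C6 each drop to a single bond, and C6-C5 rises to a double bond. At the exo transition state the reacting atoms make a ring of six atoms. The step drawn here, read from left to right, is a Diels-Alder reaction.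

From these structures the forecaster reasoned that both carbonyl groups would pull electron density out of the C1-C4 double bond and ease the barrier. It reasoned that the sulfur lone pair would feed some of that density back. The forecaster thought that the fully substituted carbon at C1 would add a cost as C2 came in. Fluorine on C5 was expected to change matters only mildly. The forecaster concluded that the barrier should land near the upper end of the activated cases.

The forecaster reasoned that trading two pi bonds for two sigma bonds should be strongly favourable. It argued that the product should pay some of this back for the lost conjugation of the methylthio group and for a new quaternary carbon.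

So how high is the climb? What follows is electronic energy at ωB97M-V/def2-TZVP on geometries from B3LYP-D3(BJ)/def2-SVP in the gas phase, with each barrier counted from the separated molecules, wherever nothing else is named. The saddle point stands at a barrier of 15.5 kcal/mol in electronic energy above the separated molecules at ωB97M-V/def2-TZVP//B3LYP-D3(BJ)/def2-SVP in the gas phase. On that climb, the blind forecast of 19.0 kcal/mol for the barrier in electronic energy above the separated molecules at ωB97M-V/def2-TZVP//B3LYP-D3(BJ)/def2-SVP in the gas phase was 3.5 kcal/mol too high.

What happens if you keep the geometries and change only the level? Keeping the structures of the saddle point and of the minima on both sides as B3LYP-D3(BJ)/def2-SVP gave them, the barrier in electronic energy above the separated molecules in the gas phase is 7.7 kcal/mol at B3LYP-D3(BJ)/def2-SVP, 5.0 kcal/mol at PBE0-D3(BJ)/def2-SVP, 8.7 kcal/mol at PBE0-D3(BJ)/def2-TZVP, 11.8 kcal/mol at ωB97X-D/def2-SVP and 15.5 kcal/mol at ωB97M-V/def2-TZVP. Now set each one against the geometry's own level. From B3LYP-D3(BJ)/def2-SVP to PBE0-D3(BJ)/def2-SVP//B3LYP-D3(BJ)/def2-SVP the barrier, counted from the separated molecules, falls by 2.7 kcal/mol; both barriers are in electronic energy in the gas phase. Next, from B3LYP-D3(BJ)/def2-SVP to PBE0-D3(BJ)/def2-TZVP//B3LYP-D3(BJ)/def2-SVP the barrier, counted from the separated molecules, moves by 1.0 kcal/mol: the two values count as about the same; both barriers are in electronic energy in the gas phase. Then, from B3LYP-D3(BJ)/def2-SVP to ωB97X-D/def2-SVP//B3LYP-D3(BJ)/def2-SVP the barrier, counted from the separated molecules, rises by 4.1 kcal/mol; both barriers are in electronic energy in the gas phase.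

Where does the step lead? The path ends with a reaction energy of -40.6 kcal/mol in electronic energy between the minima at the two ends of the path at ωB97M-V/def2-TZVP//B3LYP-D3(BJ)/def2-SVP in the gas phase. Its geometry level has a reaction energy of -34.9 kcal/mol in electronic energy between the minima at the two ends of the path at B3LYP-D3(BJ)/def2-SVP in the gas phase. The separate molecules yield a reaction energy of -44.3 kcal/mol in electronic energy between the separate, relaxed molecules of the two sides at ωB97M-V/def2-TZVP//B3LYP-D3(BJ)/def2-SVP in the gas phase. The blind forecast of -30.0 kcal/mol for the reaction energy in electronic energy between the separate, relaxed molecules of the two sides at ωB97M-V/def2-TZVP//B3LYP-D3(BJ)/def2-SVP in the gas phase was 14.3 kcal/mol too high.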